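The question is this: for the step `COC(=O)[N:9]=[N+:7]=[N-:2].c1cncc(C[C:8]#[CH:4])c1>>COC(=O)[n:9]1[n:7][n:2][cH:4][c:8]1Cc1cccnc1`, how high is the barrier, how long are the two forming bonds at the transition state, and where on the path does that transition state stand?

The forecaster could see the structures, the bonds that change, the level and the medium, and it could see no number of the calculation. The step drawn here, read from left to right, is a 1,3-dipolar cycloaddition of an azide to an alkyne. Partner A is `COC(=O)[N:9]=[N+:7]=[N-:2]`, which bears N2, N7 and N9, and partner B is `[CH:4]#[C:8]Cc1cccnc1`, which bears C4 and C8. In the drawing the ester group stands on N9, at one end of the azide chain, N2 stands at the other end, and N7 lies between them. N7 bears the formal positive charge and N2 the formal negative charge. The triple bond of partner B joins C8 and C4. C4 bears a hydrogen, and C8 bears the methylene link to the pyridine ring. Two bonds form, N9-C8 and N2-C4. The product holds a five-membered ring.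

The forecaster reasoned that the ester group on N9 would pull electron density out of partner A. It reasoned that the filled orbital of partner B would donate into the empty orbital of partner A. The forecaster thought that this donation would lower the barrier. The forecaster judged that the saturated carbon next to C8 would leave the triple bond weakly activated. The forecaster inferred one figure for the barrier above the complex of the two partners from these two effects. The forecaster reasoned that N2 and C4 would be the most reactive pair of atoms. It expected N2-C4 to be the shorter forming bond at the transition state. It expected N9-C8 to be the longer one, where the nitrogen with the ester would meet the substituted carbon. The forecaster concluded that the transition state would be central, with both bonds partly formed and the triple bond bent short of ring geometry.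

Now to the calculation, starting with the shape of the path. The path runs in one stage. One convention applies from here on: energies are given in electronic energy at ωB97M-V/def2-TZVP//B3LYP-D3(BJ)/def2-SVP in the gas phase and a barrier is counted from the complex of the two partners, unless something else is named. The first of the energies splits the climb between the two partners, counted from the separated molecules: the 22.1 kcal/mol of electronic energy to distort partner A, the 7.9 kcal/mol of electronic energy to distort partner B and the electronic interaction energy of -19.4 kcal/mol between them add up to the barrier of 10.6 kcal/mol in electronic energy above the separated molecules at B3LYP-D3(BJ)/def2-SVP in the gas phase. Side by side, the electronic distortion energy of partner A at B3LYP-D3(BJ)/def2-SVP in the gas phase, 22.1 kcal/mol, is larger than that of partner B, 7.9 kcal/mol. A continuum around the molecules enters this same count. The barrier, counted from the separated molecules, rises by 3.4 kcal/mol on the way from the gas phase into a conductor-like polarizable continuum model of acetonitrile, at B3LYP-D3(BJ)/def2-SVP, in electronic energy. The barrier, counted from the separated molecules, rises by 1.9 kcal/mol on the way from the gas phase into a conductor-like polarizable continuum model of toluene, at B3LYP-D3(BJ)/def2-SVP, in electronic energy. The other starting point is the complex, with a 19.5 kcal/mol barrier above the complex of the two partners, in electronic energy at B3LYP-D3(BJ)/def2-SVP in the gas phase. Keep basis-set superposition in mind: with a double-zeta basis, partners that sit close use each other's basis functions, so the complex and the saddle point both come out a few kcal/mol too low relative to the separated molecules.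

The barrier that the question asks for comes next, counted from the complex. The calculation arrives at a 24.3 kcal/mol barrier above the complex of the two partners, in electronic energy at ωB97M-V/def2-TZVP//B3LYP-D3(BJ)/def2-SVP in the gas phase. The blind forecast of 25.0 kcal/mol for the barrier in electronic energy above the complex of the two partners at ωB97M-V/def2-TZVP//B3LYP-D3(BJ)/def2-SVP in the gas phase was 0.7 kcal/mol too high, which counts as a hit. The path ends in the product, with a -62.2 kcal/mol reaction energy between the minima at the two ends of the path, in electronic energy at ωB97M-V/def2-TZVP//B3LYP-D3(BJ)/def2-SVP in the gas phase.

Next comes the geometry of the saddle point. The optimised structure has N2-C4 at 2.10 Å at the transition state. The forecast of 2.15 Å for N2-C4 was 0.05 Å too long, which counts as a hit. At the other end of the ring being made, the calculation places N9-C8 at 2.28 Å. The forecast of 2.32 Å for N9-C8 was 0.04 Å too long, which counts as a hit. For scale, the path ends with N9-C8 at 1.38 Å at the product end of the path and N2-C4 at 1.37 Å.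

Bond order is the measure for the remaining question: by bond order is meant the Wiberg bond order in the IAO basis, by charge the IAO charge, at B3LYP-D3(BJ)/def2-SVP. The structure carries an N2-C4 bond order of 0.34 at the transition state and an N9-C8 bond order of 0.23. The two bonds of the starting partners have their own values, with an N7-N2 bond order of 2.16 and a C8-C4 bond order of 2.52. Measured along the whole path, N2-C4 stands at 26% of its change in bond order, and N9-C8 stands at 19% of its change in bond order. On average the two forming bonds stand at 23% of their change in bond order. The two forming bonds are related by a synchronicity of 0.85 at the transition state. The blind forecast that the transition state would be central does not hold: the saddle point is early.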